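Notes to self on this one. Start with the groups on the drawing: `CO[c:2]1[cH:1][cH:9]o[cH:3]1.FC(F)(F)[CH:7]=[O:5]>>CO[C:2]1=[CH:1][C@H:9]2O[C@@H:3]1[O:5][C@@H:7]2C(F)(F)F`. The methoxy group hangs on C2, a ring carbon of the furan `CO[c:2]1[cH:1][cH:9]o[cH:3]1`, and C2 has C3 on one side and C1 on the other. C3 and C9 each carry one hydrogen and each is bonded to the ring oxygen. C1 also carries one hydrogen and stands between C2 and C9. So along the four-carbon stretch C3, C2, C1, C9 the methoxy group sits on an inner carbon, right beside the end at C3, with C1 between it and the end at C9. In trifluoroacetaldehyde, `[O:5]=[CH:7]C(F)(F)F`, the trifluoromethyl group sits on the carbonyl carbon C7, which also carries one hydrogen; O5 is the carbonyl oxygen and bears nothing else.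

As drawn, from left to right, this step is a hetero-Diels-Alder reaction of a diene with a heterodienophile.

Two bonds form. C9-C7 is a new bond from the furan end next to C1 to the carbonyl carbon, so the carbon with the trifluoromethyl group lands on the end with no methoxy group beside it. C3-O5 is a new bond from the furan end next to C2 to the carbonyl oxygen. C7-O5 drops to a single bond. C2-C3 drops to a single bond, and so does C9-C1. C1-C2 rises to a double bond. No bond breaks. At the saddle point the reacting atoms form a ring of six atoms, and the shape is exo.

In the product, `CO[C:2]1=[CH:1][C@H:9]2O[C@@H:3]1[O:5][C@@H:7]2C(F)(F)F`, the old ring oxygen bridges C9 and C3, C3 now bears two oxygens, and the methoxy group stands on the new double bond.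

Barriers from the separated molecules, in electronic energy, in the gas phase, on geometries optimised at B3LYP-D3(BJ)/def2-SVP. Between B3LYP/def2-SVP and B3LYP-D3(BJ)/def2-SVP this step's barrier moves by -6.1 kcal/mol: from 19.2 kcal/mol to 13.1 kcal/mol. Over 638 steps of the class, computed alike, that change has a median of -7.2 kcal/mol; its middle eight tenths run from -8.9 kcal/mol to -6.0 kcal/mol: this step lies inside that span. In eight of ten or more of these steps the class's median, added to the barrier at B3LYP/def2-SVP, gave the barrier at B3LYP-D3(BJ)/def2-SVP to within 1.7 kcal/mol: on a next step of the class computed alike allow for that much. Held against this step: the sum, 12.0 kcal/mol, lies 1.1 kcal/mol from the barrier at B3LYP-D3(BJ)/def2-SVP, 13.1 kcal/mol: inside the allowance.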